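Two bonds form in `COc1ccc([CH:5]=[N+:2]=[N-:7])cc1.FC[C:1]#[CH:6]>>COc1ccc([C@@H:5]2[N:2]=[N:7][C:1](CF)=[CH:6]2)cc1`, C5-C6 and N7-C1, and as drawn none breaks. As drawn, from left to right, this step is a 1,3-dipolar cycloaddition of a diazo compound to an alkyne.

Reading the left side for later: C5 carries the benzene ring with the methoxy group and one hydrogen, N2 is the middle nitrogen with the formal plus charge, and N7 is the end nitrogen with the formal minus charge. In the alkyne, C1 carries the fluoromethyl group and C6 carries the hydrogen. C5-N2 drops to a single bond. C6-C1 is drawn triple on the left and double on the right, and N2-N7 is drawn double on both sides. The product has no formal charges, and its new ring runs C5, N2, N7, C1, C6 and back to C5. At the saddle point, the reacting atoms form a ring of five atoms.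

Keep this straight when rereading: the saddle point and the minima on both sides were optimised at B3LYP-D3(BJ)/def2-SVP, and every other level is a single point on those structures. How high is the saddle point above the two molecules? How far does that number differ from level to level? And where does the closed ring stand against the separate molecules? For reference, here the level is B3LYP-D3(BJ)/def2-SVP in the gas phase, energies are told in electronic energy and a barrier is measured from the separated molecules, save where something else is named.

Shifts come first, barriers after. With the basis set kept and the functional swapped, from B3LYP-D3(BJ)/def2-SVP to PBE0-D3(BJ)/def2-SVP//B3LYP-D3(BJ)/def2-SVP the barrier, counted from the separated molecules, moves by 0.7 kcal/mol: the two values count as about the same; both barriers are in electronic energy in the gas phase. With the basis set swapped as well, from B3LYP-D3(BJ)/def2-SVP to PBE0-D3(BJ)/def2-TZVP//B3LYP-D3(BJ)/def2-SVP the barrier, counted from the separated molecules, moves by 0.7 kcal/mol: the two values count as about the same; both barriers are in electronic energy in the gas phase. With another functional on that basis set, from B3LYP-D3(BJ)/def2-SVP to ωB97M-V/def2-TZVP//B3LYP-D3(BJ)/def2-SVP the barrier, counted from the separated molecules, rises by 3.3 kcal/mol; both barriers are in electronic energy in the gas phase. With yet another functional and a basis set of its own, from B3LYP-D3(BJ)/def2-SVP to ωB97X-D/6-311+G(d,p)//B3LYP-D3(BJ)/def2-SVP the barrier, counted from the separated molecules, rises by 3.4 kcal/mol; both barriers are in electronic energy in the gas phase.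

Now the barriers themselves. In the calculation, level after level on the same structures (the saddle point and the minima on both sides, from B3LYP-D3(BJ)/def2-SVP), the barrier in electronic energy above the separated molecules in the gas phase reads 9.1 kcal/mol at B3LYP-D3(BJ)/def2-SVP, 8.4 kcal/mol at PBE0-D3(BJ)/def2-SVP, 9.8 kcal/mol at PBE0-D3(BJ)/def2-TZVP, 12.4 kcal/mol at ωB97M-V/def2-TZVP and 12.5 kcal/mol at ωB97X-D/6-311+G(d,p).

Last question, the closed ring against the separate molecules, in the same order of levels. The series opens with a reaction energy that comes to -52.1 kcal/mol between the separate, relaxed molecules of the two sides, in electronic energy at B3LYP-D3(BJ)/def2-SVP in the gas phase. Next comes a reaction energy that comes to -60.9 kcal/mol between the separate, relaxed molecules of the two sides, in electronic energy at PBE0-D3(BJ)/def2-SVP//B3LYP-D3(BJ)/def2-SVP in the gas phase. Then there is a reaction energy that comes to -57.5 kcal/mol between the separate, relaxed molecules of the two sides, in electronic energy at PBE0-D3(BJ)/def2-TZVP//B3LYP-D3(BJ)/def2-SVP in the gas phase. The fourth entry is a reaction energy that comes to -55.9 kcal/mol between the separate, relaxed molecules of the two sides, in electronic energy at ωB97M-V/def2-TZVP//B3LYP-D3(BJ)/def2-SVP in the gas phase. The series closes with a reaction energy that comes to -56.3 kcal/mol between the separate, relaxed molecules of the two sides, in electronic energy at ωB97X-D/6-311+G(d,p)//B3LYP-D3(BJ)/def2-SVP in the gas phase.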